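Groups on the reacting atoms first, straight from the drawing: `FC(F)[C:8]#[N+:4][S-:3].C/[N:7]=[CH:5]/CC(F)(F)F>>C[N:7]1[C:8](C(F)F)=[N:4][S:3][C@@H:5]1CC(F)(F)F`. As drawn, from left to right, this step is a 1,3-dipolar cycloaddition of a nitrile sulfide to an imine. On the left, `FC(F)[C:8]#[N+:4][S-:3]` is the nitrile sulfide: a chain of C8, N4 and S3, with a difluoromethyl group on C8, a triple bond between C8 and N4, a formal plus on N4 and a formal minus on S3. Its partner `C/[N:7]=[CH:5]/CC(F)(F)F` is the imine. N7 carries a methyl group and is double-bonded to C5, and C5 carries one hydrogen and a trifluoroethyl group, attached through its methylene end. On the right stands `C[N:7]1[C:8](C(F)F)=[N:4][S:3][C@@H:5]1CC(F)(F)F`. This product is one uncharged molecule with a five-membered ring. C8-N7 forms, joining the nitrile carbon to the imine nitrogen, and S3-C5 forms, joining the sulfur to the imine carbon. C8-N4 goes from a triple to a double bond as drawn, and N7-C5 drops to a single bond. The formal charges on N4 and S3 are gone. N7 is now bonded to three carbons: its methyl carbon, C5 and C8. C5 now has four different neighbours, namely S3, N7, its hydrogen and the methylene carbon, and it is drawn as a stereocentre with one defined configuration. Each reaction energy is taken between the separate, relaxed molecules of the two sides; all energies are electronic energies in the gas phase; the geometries come from B3LYP-D3(BJ)/def2-SVP and stay the same at both levels. The reaction energy of this step is -50.9 kcal/mol at M06-2X/def2-TZVP, -55.2 kcal/mol at ωB97M-V/def2-TZVP: the reaction energy shifts by -4.3 kcal/mol. Among the 69 steps counted for this class, the shift has a median of -4.5 kcal/mol, eight of ten from -5.3 kcal/mol to -3.7 kcal/mol; this step, one of those counted, lies inside that span. As to a further step of the class, take 4.5 kcal/mol off the value at M06-2X/def2-TZVP, and the result estimates that step's reaction energy at ωB97M-V/def2-TZVP, with a margin of 0.8 kcal/mol (how far that span reaches from its median); the margin tells how well the one level can stand in for the other in this class, not how accurate either is. For this step the rule yields -50.9 kcal/mol less 4.5 kcal/mol, that is -55.4 kcal/mol, against -55.2 kcal/mol at ωB97M-V/def2-TZVP; the difference, 0.2 kcal/mol, is inside the margin.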